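I start at the reactant end of the path, with the ring still closed. I write the step down: `CCC(=O)[C@H:2]1[CH2:7][C:5](C(F)(F)F)=[N:6]1>>CCC(=O)/[CH:2]=[N:6]/[C:5](C(F)(F)F)=[CH2:7]`. As drawn, from left to right, this step is a four-electron ring opening of a 1-azetine.

I read the left side. The ring has four atoms: C2, C7, C5 and N6. C2 is a stereocentre. It holds one hydrogen and a carbonyl group, and that carbonyl carbon carries an ethyl group. C7 is a methylene carbon, bonded to C2 and to C5. C5 carries the trifluoromethyl group and has a double bond to N6. N6 closes the ring through its single bond to C2.

I read the right side. The ring is gone. The chain now runs from C7 through C5 and N6 to C2. C7 is a terminal methylene carbon with a double bond to C5. C5 still holds the trifluoromethyl group. N6 stands between C5 and C2. C2 has a double bond to N6 and still holds its carbonyl group. The stereocentre at C2 is gone.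

I commit to the bond changes. C7-C2 breaks. N6-C2 rises to a double bond. C7-C5 rises to a double bond. C5-N6 drops to a single bond. The ethyl group and the trifluoromethyl group are drawn alike on both sides.

I fix my terms now. Unless something else is named, an energy here is an electronic energy at B3LYP-D3(BJ)/def2-SVP in the gas phase, and a barrier is counted from the minimum at the reactant end of the path. Also, bond orders are Wiberg bond orders in the IAO basis. Along the path the bonds change in one stage.

C7-C2 is the bond I watch. At 5% of the stretch of the path in which the bonds change the electronic energy at B3LYP-D3(BJ)/def2-SVP in the gas phase is 16.1 kcal/mol above the minimum at the reactant end of the path, with C7-C2 at 1.79 Å (bond order 0.90).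

Where does the transition state lie? The transition state comes at 40% of the stretch of the path in which the bonds change.

How far has the bond change come there? Judged by how far the bond change has come at the transition state, 43% (under 40% early, over 60% late), the transition state is central; the per cent of the stretch says where it lies on the way, which is another measure.

How high is the saddle point? The calculation gives a barrier of 30.9 kcal/mol in electronic energy above the minimum at the reactant end of the path at B3LYP-D3(BJ)/def2-SVP in the gas phase. Beside it stands a barrier of 34.9 kcal/mol in electronic energy above the minimum at the reactant end of the path at ωB97M-V/def2-TZVP//B3LYP-D3(BJ)/def2-SVP in the gas phase.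

I return to C7-C2 at the transition state. At 40% of the stretch of the path in which the bonds change the electronic energy at B3LYP-D3(BJ)/def2-SVP in the gas phase is 30.9 kcal/mol above the minimum at the reactant end of the path, with C7-C2 at 2.11 Å (bond order 0.58).

The point at 40% of that stretch is not the path's end: its energy stands 40.9 kcal/mol above the minimum at the product end of the path. The step as drawn carries a reaction energy in electronic energy between the minima at the two ends of the path at B3LYP-D3(BJ)/def2-SVP in the gas phase that comes to -10.0 kcal/mol.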